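Compound P, `COc1c(/C=C/C(=O)c2ccc(F)cc2)c[c:10]([O:5]C)[c:4](-[c:2]2[cH:8]ccc[c:9]2[CH3:6])[cH:1]1`, and compound Q, `CCn1cnc2c(-c3cc[c:16]([F:15])[c:12](-[c:17]4[cH:13]c5c(c[c:18]4OC)C(=O)N(C)C5)[cH:14]3)cnnc21`, keep every bond through the step, and each ends with the same drawing it began from: the atoms stay joined as they were, the ring systems stay whole, and the substituents stay on their carbons. In each the step is a biaryl-type turn through the plane. In both drawings the moving bond is a single bond between two six-membered aromatic rings, and each of those rings holds one hydrogen and one other group on the carbons beside it. Both geometries and energies rest on OrbMol v2, a neural network potential. The two axes share a methoxy group on one ring and part ways on the other ring, where a methyl group stands in the first drawing and a fluorine in the second. The rest of each molecule lies away from the moving bond and travels with its ring.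

Compound P carries a methyl-bearing phenyl ring on one side of C2-C4. On the other side sits a ring with two methoxy groups and, opposite the axis, a carbon-carbon double bond leading to a ketone and a fluorine-bearing phenyl ring. Next to the axis of compound P, C8 bears a hydrogen, C9 bears a methyl group, C1 bears a hydrogen and C10 bears a methoxy group. At the saddle point C9 of compound P faces C1 and C8 faces C10. Two meetings follow from that pairing, one on each edge of the axis. Where C9 of compound P passes C1, H6···H1 closes to 1.89 Å at the transition state, and where C8 of compound P passes C10, H8···O5 closes to 1.91 Å in the transition state. At the transition state the twist about C2-C4 of compound P comes to 0°; it is about 70° before the turn and about 70° after the turn. At the transition state the torsion angle C9-C2-C4-C10 of compound P comes to 180°. At the saddle point C2-C4 of compound P comes to 1.51 Å; it is 1.49 Å before the turn and 1.49 Å after the turn. The angle C2-C4-C1 of compound P keeps the value 120° from start to end.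

Compound Q places a fluorine-bearing ring on one side of C12-C17, and that ring also carries, opposite the fluorine, a fused pair of rings: a five-membered ring with two nitrogens, one bearing an ethyl group, and a six-membered ring with two nitrogens. On the other side sits a methoxy-bearing ring fused to a five-membered ring holding a carbonyl group and a nitrogen with a methyl group. Around C12-C17 of compound Q, C16 bears a fluorine, C14 bears a hydrogen, C18 bears a methoxy group and C13 bears a hydrogen. Going through the plane brings C16 of compound Q past C13 and C14 past C18. Where C16 of compound Q passes C13, F15···H13 closes to 1.93 Å in the transition state. The twist about C12-C17 of compound Q is about 55° before the turn, 1° at the transition state and about 55° after the turn.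

Numbers mean gas-phase electronic energy, counted from the first minimum. The path crosses a saddle point 13.4 kcal/mol above the start for compound P, and the other path makes a climb of 7.9 kcal/mol to the saddle point for compound Q. Each barrier comes from one starting conformer only. The end minus the start of compound P comes to 0.0 kcal/mol, and the two count as level; the end minus the start of compound Q comes to 0.2 kcal/mol, and the two count as level. From compound Q to compound P the barrier goes up by 5.5 kcal/mol. The drawings set a methyl group against a hydrogen in one case and a fluorine against a hydrogen in the other, on rings with different remaining substituents. These are different molecules, so a gap in barrier need not come from the axis alone. The substituents away from each axis belong to that comparison as well. The potential mimics ωB97M-V with def2-TZVPD. The saddle points described here are the ones with the pairings given above. One saddle point was found per molecule, and more may exist.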